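Let us read the drawing before anything else. In `COC(OC)/[CH:8]=[CH:9]/[O:1][CH2:4]/[CH:3]=[CH:6]/C` the oxygen O1 sits between two unsaturated arms. On one side it is bonded to C9, which is doubly bonded to C8, and C8 carries the carbon that holds the two methoxy groups. On the other side O1 is bonded to the methylene C4, then comes C3, doubly bonded to C6, and C6 carries a methyl group. We have an allyl arm and a vinyl arm joined through one oxygen.

Now we draw the product, `COC(OC)[C@H:8]([C@H:6](C)[CH:3]=[CH2:4])[CH:9]=[O:1]`. C8-C6 forms, and O1-C4 breaks. C9-O1 rises to a double bond, which gives the aldehyde, and C4-C3 rises to a double bond, which gives the terminal vinyl group. C8-C9 drops to a single bond, and C3-C6 drops to a single bond. C8 and C6 both end up as stereocentres, next to each other, one bearing the dimethoxymethyl group and the other the methyl group. At the saddle point the reacting atoms form a ring of six atoms, and the calculation finds it as a boat.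

The geometries of the saddle point and of the minima on both sides were optimised at B3LYP-D3(BJ)/def2-SVP in the gas phase; the other levels are single points on those geometries. What do we want to know? How high is the barrier for this one step, and by how much does the number differ when we go to each of the other levels?

Before any energy goes on the board, our convention: energies are given in electronic energy at B3LYP-D3(BJ)/def2-SVP in the gas phase, unless something else is named, and a barrier is counted from the reactant at its lowest located minimum.

We write the shifts before the barriers. We begin by leaving out the correction term in the level's name: set against B3LYP-D3(BJ)/def2-SVP, B3LYP/def2-SVP//B3LYP-D3(BJ)/def2-SVP raises the barrier, counted from the reactant at its lowest located minimum, by 4.1 kcal/mol, both in electronic energy in the gas phase. Then we turn to the other level: set against B3LYP-D3(BJ)/def2-SVP, ωB97X-D/def2-SVP//B3LYP-D3(BJ)/def2-SVP raises the barrier, counted from the reactant at its lowest located minimum, by 7.5 kcal/mol, both in electronic energy in the gas phase.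

Now the barriers themselves, in the same order of levels. At the geometry's own level the calculation gives a 28.4 kcal/mol barrier in electronic energy above the reactant at its lowest located minimum at B3LYP-D3(BJ)/def2-SVP in the gas phase. Next on the board we write a 32.5 kcal/mol barrier in electronic energy above the reactant at its lowest located minimum at B3LYP/def2-SVP//B3LYP-D3(BJ)/def2-SVP in the gas phase. The third entry for this saddle point is a 35.9 kcal/mol barrier in electronic energy above the reactant at its lowest located minimum at ωB97X-D/def2-SVP//B3LYP-D3(BJ)/def2-SVP in the gas phase.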